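A: In `CC(=O)OC[C:6]1=[CH:9][CH:10]=[CH:3][CH2:4][S:1](=O)(=O)[CH2:2]1>>CC(=O)OC[C:6](/[CH:9]=[CH:10]\[CH:3]=[CH2:4])=[CH2:2].O=[S:1]=O` two bonds have to break, C4-S1 and C2-S1, and no new bond is drawn between atoms that were apart. The step drawn here, read from left to right, is a cheletropic loss of sulfur dioxide from a 2,7-dihydrothiepine 1,1-dioxide to a hexa-1,3,5-triene whose middle double bond is cis along the chain.

B: What does the drawing say about the ring and the carbons left behind?

A: The ring has seven atoms: S1, C2, C6, C9, C10, C3 and C4. Sulfur carries two oxygens, and C6 carries the side chain with the ester group. Cutting both bonds to sulfur opens the ring to a chain of six carbons, C2, C6, C9, C10, C3, C4, and frees `O=S=O`, leaving the triene `C=C/C=C\C(=C)COC(C)=O`.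

B: Which bonds of that chain change in the drawing?

A: C4-C3 rises to a double bond. C10-C9 rises to a double bond, and C6-C2 rises to a double bond. C3-C10 drops to a single bond. C9-C6 drops to a single bond.

B: Which structures carry the energies?

A: The saddle point and the minima on both sides were optimised at B3LYP-D3(BJ)/def2-SVP in the gas phase. Each other level is a single point on those structures.

B: Then two questions stay open. How high is the saddle point above the reactant at that level, and how far does the barrier differ at each other level?

A: For what comes now, unless something else is named, an energy here is an electronic energy at B3LYP-D3(BJ)/def2-SVP in the gas phase, and a barrier is counted from the reactant at its lowest located minimum. On that footing the step has a barrier of 21.9 kcal/mol in electronic energy above the reactant at its lowest located minimum at B3LYP-D3(BJ)/def2-SVP in the gas phase.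

B: And B3LYP/def2-SVP on those structures?

A: That single point shows a barrier of 20.3 kcal/mol in electronic energy above the reactant at its lowest located minimum at B3LYP/def2-SVP//B3LYP-D3(BJ)/def2-SVP in the gas phase.

B: Now ωB97X-D/6-311+G(d,p).

A: The step comes out with a barrier of 33.1 kcal/mol in electronic energy above the reactant at its lowest located minimum at ωB97X-D/6-311+G(d,p)//B3LYP-D3(BJ)/def2-SVP in the gas phase.

B: And ωB97X-D/def2-TZVP?

A: Here the step carries a barrier of 37.8 kcal/mol in electronic energy above the reactant at its lowest located minimum at ωB97X-D/def2-TZVP//B3LYP-D3(BJ)/def2-SVP in the gas phase.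

B: What lies between the two sides, with the triene and the sulfur dioxide apart?

A: The geometry's own level yields a reaction energy of 19.4 kcal/mol in electronic energy between the separate, relaxed molecules of the two sides at B3LYP-D3(BJ)/def2-SVP in the gas phase. Next comes a reaction energy of 8.0 kcal/mol in electronic energy between the separate, relaxed molecules of the two sides at B3LYP/def2-SVP//B3LYP-D3(BJ)/def2-SVP in the gas phase. Then there is a reaction energy of 21.3 kcal/mol in electronic energy between the separate, relaxed molecules of the two sides at ωB97X-D/6-311+G(d,p)//B3LYP-D3(BJ)/def2-SVP in the gas phase. The series closes with a reaction energy of 24.7 kcal/mol in electronic energy between the separate, relaxed molecules of the two sides at ωB97X-D/def2-TZVP//B3LYP-D3(BJ)/def2-SVP in the gas phase.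

B: Back to the barrier. What is the shift against the geometry's own level, taken in the same order?

A: Going from B3LYP-D3(BJ)/def2-SVP to B3LYP/def2-SVP//B3LYP-D3(BJ)/def2-SVP, in electronic energy in the gas phase, lowers the barrier, counted from the reactant at its lowest located minimum, by 1.6 kcal/mol.

B: The next one?

A: Going from B3LYP-D3(BJ)/def2-SVP to ωB97X-D/6-311+G(d,p)//B3LYP-D3(BJ)/def2-SVP, in electronic energy in the gas phase, raises the barrier, counted from the reactant at its lowest located minimum, by 11.2 kcal/mol.

B: And the remaining one?

A: Going from B3LYP-D3(BJ)/def2-SVP to ωB97X-D/def2-TZVP//B3LYP-D3(BJ)/def2-SVP, in electronic energy in the gas phase, raises the barrier, counted from the reactant at its lowest located minimum, by 15.9 kcal/mol.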